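`[H]/[N:3]=[C:9](/C)[C:1](C)(N)[CH:8]=O`

Four atoms make the ring at the saddle point: N3, C9, C1, C8. I start there and read the step off the structures.

The reactant is `[H]/[N:3]=[C:9](/C)[C:1](C)(N)[CH:8]=O`. C1 is a quaternary carbon. It carries a methyl group, an amino group, the formyl carbon C8 and the imine carbon C9. N3 is the imine nitrogen, double-bonded to C9 and bearing one hydrogen. The product is `C/[C:9]([NH:3][CH:8]=O)=[C:1](/C)N`. There the formyl group sits on N3.

I go through the bonds one at a time. N3-C8 forms. C1-C8 breaks. That moves the formyl group from carbon to nitrogen, across C9. The other two bonds of the ring adjust. C9-C1 rises to a double bond. N3-C9 drops to a single bond. The imine becomes an enamine with a formamide nitrogen on one end and the amino group on the other. The hydrogen on N3 stays where it is. I commit to that reading: one formyl shift, one step, a ring of four reacting atoms at the saddle point.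

Now the energies, and a convention comes before any of them. For everything below, the level is B3LYP-D3(BJ)/def2-SVP in the gas phase and the energies are given in electronic energy, unless something else is named; a barrier is counted from the minimum at the reactant end of the path.

The saddle point and the minima on both sides were optimised once, and the other levels are single points on those structures. What is open? How high is the barrier for this shift? How far does the number differ from one level to another? What does the dispersion term contribute?

I take the shifts before the barriers. For the dispersion term, at B3LYP-D3(BJ)/def2-SVP, in electronic energy, the D3(BJ) dispersion term moves the barrier, counted from the minimum at the reactant end of the path, by 0.1 kcal/mol, which counts as about the same. Next comes the second level, and going from B3LYP-D3(BJ)/def2-SVP to ωB97M-V/def2-TZVP//B3LYP-D3(BJ)/def2-SVP, in electronic energy in the gas phase, raises the barrier, counted from the minimum at the reactant end of the path, by 5.6 kcal/mol.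

That leaves the barriers themselves, in the same order of levels: the barrier in electronic energy above the minimum at the reactant end of the path in the gas phase, always with the saddle point and the minima on both sides as optimised at B3LYP-D3(BJ)/def2-SVP, comes to 48.8 kcal/mol at B3LYP-D3(BJ)/def2-SVP, 48.7 kcal/mol at B3LYP/def2-SVP and 54.5 kcal/mol at ωB97M-V/def2-TZVP.

The reaction energies get a paragraph of their own. With the geometry's own level I find a -17.7 kcal/mol reaction energy in electronic energy between the minima at the two ends of the path at B3LYP-D3(BJ)/def2-SVP in the gas phase. Leaving the dispersion term out, the computed value is a -19.4 kcal/mol reaction energy in electronic energy between the minima at the two ends of the path at B3LYP/def2-SVP//B3LYP-D3(BJ)/def2-SVP in the gas phase. The remaining single point yields a -12.2 kcal/mol reaction energy in electronic energy between the minima at the two ends of the path at ωB97M-V/def2-TZVP//B3LYP-D3(BJ)/def2-SVP in the gas phase.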